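I start with the drawing. In `CN(C)C(=O)[CH:1]=[N+:5]=[N-:2]` the carbon C1 carries a dimethylamide group through its carbonyl carbon, and it keeps one hydrogen. C1 is double-bonded to N5, which carries the plus charge as drawn. N5 is double-bonded to the terminal N2, which carries the minus charge. In `FC(F)[C:3]#[CH:8]` the triple bond joins C3 and C8. C3 carries a difluoromethyl group. C8 carries one hydrogen. That is my inventory: C1 and C3 bear the groups, while N2 and C8 bear none.

Now the fork. Each alkyne carbon can meet either end of the diazo unit. One pairing is `CN(C)C(=O)[CH:1]=[N+:5]=[N-:2].FC(F)[C:3]#[CH:8]>>CN(C)C(=O)[C@H:1]1[N:5]=[N:2][CH:8]=[C:3]1C(F)F`, the substituted carbon at carbon path: C1-C3 forms and N2-C8 forms. The other pairing is `CN(C)C(=O)[CH:1]=[N+:5]=[N-:2].FC(F)[C:3]#[CH:8]>>CN(C)C(=O)[C@H:1]1[N:5]=[N:2][C:3](C(F)F)=[CH:8]1`, the substituted carbon at nitrogen path: C1-C8 forms and N2-C3 forms. I count two new bonds on each path, and each drawn product has a five-membered ring. In both products C1-N5 drops to a single bond. The triple bond between C3 and C8 ends as a double bond in the ring. The two paths differ in the pairing and in nothing else that I can read off the drawing.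

Which pairing should have the lower barrier? The forecaster reasoned that C1 would stay the nucleophilic end of the dipole. It reasoned that N2 would be the electrophilic end. The forecaster thought that the difluoromethyl group would withdraw electrons inductively. It reasoned that C8, remote from that group, would be the more electrophilic alkyne carbon. Electronic matching should then pair C1 with C8 and N2 with C3. The forecaster argued that on the other pairing two substituted centres would meet at C1-C3. On the nitrogen pairing the difluoromethyl group should sit beside N2, which has no substituent. The forecaster expected that the substituted carbon at nitrogen path would have the lower barrier.

Energies enter here. Unless something else is named, an energy here is an electronic energy at ωB97M-V/def2-TZVP on geometries from B3LYP-D3(BJ)/def2-SVP in the gas phase and a barrier is counted from the separated molecules. The blind forecast that the substituted carbon at nitrogen path would have the lower barrier does not hold: the barrier in electronic energy above the separated molecules at ωB97M-V/def2-TZVP//B3LYP-D3(BJ)/def2-SVP in the gas phase on the substituted carbon at carbon path, 17.6 kcal/mol, and that on the substituted carbon at nitrogen path, 17.1 kcal/mol, are about the same. I pin down the gap next. The barrier in electronic energy above the separated molecules at ωB97M-V/def2-TZVP//B3LYP-D3(BJ)/def2-SVP in the gas phase of the substituted carbon at nitrogen path and that of the substituted carbon at carbon path lie 0.5 kcal/mol apart, which counts as about the same. The substituted carbon at nitrogen path and the substituted carbon at carbon path lie too close to name a winner.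

I move on to the saddle points themselves. On each path the reacting atoms form a ring of five atoms, and the amide is s-trans. How far has each new bond come? By bond order is meant the Wiberg bond order in the IAO basis, by charge the IAO charge, at B3LYP-D3(BJ)/def2-SVP. I take the carbon pairing. C1-C3 has covered 29% of the way to its product bond order at the transition state of the substituted carbon at carbon path, and N2-C8 has covered 26% of the way to its product bond order. At the transition state of the substituted carbon at carbon path, C1-C3 and N2-C8 are about equally far along. I take the nitrogen pairing. C1-C8 has covered 32% of the way to its product bond order at the transition state of the substituted carbon at nitrogen path, and N2-C3 has covered 21% of the way to its product bond order. The transition state is early in both paths.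

Now the charges, beginning with the diazo ends. The two paths are about the same in the charge on C1 and the charge on N2, all at the transition state. I look at the alkyne carbons, where the pairings part. The carbon pairing has -0.09 e on C3 at the transition state of the substituted carbon at carbon path and -0.20 e on C8. The nitrogen pairing has -0.19 e on C8 at the transition state of the substituted carbon at nitrogen path and -0.12 e on C3.

I go on to the far end of each path, the two ring products. The reaction energy in electronic energy between the separate, relaxed molecules of the two sides at ωB97M-V/def2-TZVP//B3LYP-D3(BJ)/def2-SVP in the gas phase on the substituted carbon at nitrogen path, -53.6 kcal/mol, is higher than that on the substituted carbon at carbon path, -55.8 kcal/mol.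

One view of the two barriers remains, on the geometry's own footing. The barrier in electronic energy above the separated molecules at B3LYP-D3(BJ)/def2-SVP in the gas phase on the substituted carbon at carbon path, 11.8 kcal/mol, and that on the substituted carbon at nitrogen path, 11.9 kcal/mol, are about the same.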